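The forecaster had the structures and the list of bonds that change, and it had no number from the calculation. The reaction as drawn is `c1cc(ccc1Cl)C1C[C@@H](c2sc(Cl)n[c:7]2[Cl:4])Nc2nc(N)nc(c2N=1)N.c1cc[n-:5]c1>>c1(ccc(cc1)Cl)C1C[C@H](Nc2nc(nc(N)c2N=1)N)c1sc(Cl)n[c:7]1-[n:5]1cccc1.[Cl-:4]`. What happens here is an attack of an anionic nucleophile at an aromatic carbon that carries a halogen. On the left, C7 bears Cl4 in a five-membered ring that also holds a sulfur and a nitrogen, and N5 carries the negative charge of the pyrrolide. Between the two sides, C7-N5 forms and C7-Cl4 breaks.

What has to be known about C7 itself? How ready is it for attack? The forecaster reasoned that attack at C7 would push the negative charge mainly onto the neighbouring ring carbon and not directly onto the ring nitrogen. The forecaster judged C7 a poorly activated site. The forecaster expected one transition state in which N5 arrives as Cl4 leaves.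

And what of the attacking partner? Pyrrolide should be a rather weak nucleophile, since attack through nitrogen would partly sacrifice its delocalised charge. In the gas phase the anion should also bind to the amino groups of the substrate, and that binding would be partly given up at the saddle point. That loss should add to the barrier. From these points the forecaster reasoned toward its figure for the barrier. The forecaster pictured C7-Cl4 stretched at the transition state, and it expected C7-N5 to be clearly longer there than in the product.

Before any energy can be trusted, its origin has to be stated. The neural network potential OrbMol v2 gave the energies and coordinates. Numbers mean gas-phase electronic energy, measured from the two partners' complex.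

How high is the barrier, then? The calculation arrives at a barrier that comes to 19.0 kcal/mol. The blind guess of 27.0 kcal/mol for the barrier ended up 8.0 kcal/mol too high. And what does the step as a whole release or cost? The two sides differ by a reaction energy of -40.5 kcal/mol from start to end of the path, where the products stay together as one complex. One conformer and arrangement of the partners was followed, and a lower one may exist.

That leaves the geometry, and a distance alone may deceive, so a second measure is needed. Charges and Wiberg bond orders are those of GFN2-xTB.

What does the forming bond look like at the transition state? The computed structure has C7-N5 at 1.95 Å at the saddle point. The guess of 1.85 Å for C7-N5 lay 0.10 Å too short. Beside that distance stands a C7-N5 bond order of 0.39. In the product, the computation yields C7-N5 measuring 1.41 Å at the product end of the path.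

What, finally, of the carbon-chlorine bond that is lost? The reactant has C7-Cl4 of length 1.72 Å at the start of the path. The saddle point shows a C7-Cl4 bond order of 0.90 at the saddle point, with C7-Cl4 at 1.78 Å at the transition state. The forecast of 2.10 Å for C7-Cl4 proved 0.32 Å too long. The potential was built to copy ωB97M-V/def2-TZVPD. To agree with DFT on like steps, the energy of the saddle point was lowered by three tenths of a kcal/mol.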